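Which groups sit on or next to the reacting atoms? The step is drawn as `C[C:5]1=[C:6](c2c(F)c(F)c(F)c(F)c2F)[CH2:2][O:8][S@:4](=O)[CH2:7]1>>C[C:5]([C:6](c1c(F)c(F)c(F)c(F)c1F)=[CH2:2])=[CH2:7].O=[S:4]=[O:8]`. The reactant `C[C:5]1=[C:6](c2c(F)c(F)c(F)c(F)c2F)[CH2:2][O:8][S@:4](=O)[CH2:7]1` is a ring of six atoms, running C5, C6, C2, O8, S4, C7 and back to C5. C5 carries a methyl group and C6 a pentafluorophenyl group, and these two carbons share the double bond of the ring. C2 and C7 are methylene carbons; C2 is bonded to O8 and C7 to S4. C5 is the neighbour of C7, and C6 the neighbour of C2. S4 is a stereocentre as drawn and carries a second oxygen outside the ring, joined by a double bond.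

As drawn, from left to right, this step is a retro-hetero-Diels-Alder loss of sulfur dioxide from a sultine to a diene.

What stands on the product side? The diene `C[C:5]([C:6](c1c(F)c(F)c(F)c(F)c1F)=[CH2:2])=[CH2:7]` is an open chain of four carbons, C7, C5, C6 and C2, with a methylene carbon at each end. Beside it stands sulfur dioxide, `O=[S:4]=[O:8]`, a molecule of three atoms with S4 at its centre.

Which bonds are gone? Two bonds break: C7-S4 and C2-O8. Cleaving them separates S4 and its two oxygens from the four carbons.

What is new on the product side? No pair of atoms is newly bonded, and the change lies in the bond multiplicities. In the chain, C7-C5 rises to a double bond and C6-C2 rises to a double bond, while C5-C6 drops to a single bond. In the other product, O8-S4 rises to a double bond.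

One set of geometries, optimised at B3LYP-D3(BJ)/def2-SVP, serves both levels; by reaction energy is meant the difference between the separate, relaxed molecules of the two sides; the energies are electronic, in the gas phase. This step's reaction energy is 12.8 kcal/mol at M06-2X/def2-TZVP and 10.6 kcal/mol at ωB97M-V/def2-TZVP, a shift of -2.2 kcal/mol. For this class (326 counted steps), shifts run from -2.5 kcal/mol to -1.1 kcal/mol in eight cases of ten, with a median of -2.0 kcal/mol; this step, one of those counted, lies inside that span. Given a further step of the class, the reaction energy at ωB97M-V/def2-TZVP is estimated as the one at M06-2X/def2-TZVP less 2.0 kcal/mol, give or take 0.9 kcal/mol, that span's farthest reach from its median; such a margin covers the move from one level to the other and says nothing of the error left at the second. On this step: 12.8 kcal/mol less 2.0 kcal/mol gives 10.8 kcal/mol; at ωB97M-V/def2-TZVP the calculation gives 10.6 kcal/mol, 0.2 kcal/mol away, inside the margin.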